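Notes to self on the opening of the four-membered ring in `C[C:5]1(C)[C:4](=O)[CH:7]=[C:1]1N` to give `CC(C)=C(N)C=C=O`. What the forecaster could see: the two drawn structures, the list of bonds that change, the level and the medium. What it could not see: any energy, any length, any bond order.

From the drawing alone, the ring is made of C5, C4, C7 and C1. C5 carries two methyl groups, C4 carries the carbonyl oxygen, C7 has one hydrogen, and C1 bears the amino group. The labelled reaction is `C[C:5]1(C)[C:4](=O)[CH:7]=[C:1]1N>>C[C:5](C)=[C:1](N)[CH:7]=[C:4]=O`. Only one bond is cut: C5-C4 breaks. Around it the double bonds move over. C5-C1 rises to a double bond, C1-C7 drops to a single bond, and C4-C7 rises to a double bond, so C4 ends up doubly bonded to both C7 and oxygen. All four reacting atoms are the ring atoms themselves.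

Now the forecast, kept short. The forecaster reasoned that the amino group on C1 pushes electron density through C7 toward the carbonyl oxygen and so stabilizes the reactant. It reasoned that the amino group would gain less from its position in the open chain. Part of the reactant's stabilization should therefore be lost on the way up, which would push the barrier upward. The forecaster thought that the two methyl groups on C5 would pull the barrier the other way, but it expected their effect to be the weaker one. For the geometry, the forecaster pictured a breaking bond stretched beyond a single bond but still some way from broken. It expected the reshuffling of the double bonds to be under way at that point. From this the forecaster concluded that the transition state would sit midway along the path.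

Then the calculation, starting with the geometry. The calculation gives C5-C4 measuring 1.58 Å at the reactant end of the path and C5-C4 measuring 2.19 Å at the transition state. On that length: the forecast of 2.10 Å for C5-C4 came out 0.09 Å too short, which counts as a hit.

Next question: how much bonding is left across the gap, and what have the other three ring bonds done. A definition is needed here: by bond order is meant the Wiberg bond order in the IAO basis, by charge the IAO charge, at B3LYP-D3(BJ)/def2-SVP. The calculation gives a bond order of 0.35 for C5-C4 at the transition state. Around the ring it gives a bond order of 1.26 for C5-C1, a bond order of 1.22 for C1-C7 and a bond order of 1.43 for C4-C7. As for the course of the path, the path has a single stage. For the breaking bond, C5-C4 has covered 63% of the way to its product bond order at the transition state. On the position of the transition state: the blind forecast that the transition state would be central does not hold: this is a late transition state.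

Last, the energies. The convention: what follows is electronic energy at ωB97M-V/def2-TZVP on geometries from B3LYP-D3(BJ)/def2-SVP in the gas phase wherever nothing else is named, with each barrier counted from the minimum at the reactant end of the path. Across the whole step the calculation gives a reaction energy in electronic energy between the minima at the two ends of the path at ωB97M-V/def2-TZVP//B3LYP-D3(BJ)/def2-SVP in the gas phase that comes to 10.5 kcal/mol. For the climb it gives a barrier of 30.2 kcal/mol in electronic energy above the minimum at the reactant end of the path at ωB97M-V/def2-TZVP//B3LYP-D3(BJ)/def2-SVP in the gas phase. On the barrier: the blind forecast of 31.0 kcal/mol for the barrier in electronic energy above the minimum at the reactant end of the path at ωB97M-V/def2-TZVP//B3LYP-D3(BJ)/def2-SVP in the gas phase came out 0.8 kcal/mol too high, which counts as a hit.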